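What exactly happens to the bonds in `N[CH:5]([OH:8])[CH:7]=[CH2:2]>>N/[CH:5]=[CH:7]/[CH2:2][OH:8]`?

C2-O8 forms. C5-O8 breaks. A carbon-oxygen bond forms, a carbon-oxygen bond breaks, a carbon-carbon single bond becomes a double bond and a carbon-carbon double bond becomes a single bond: this step and the other members of its class, steps that start from one molecule, taken from two public data sets and computed anew, share this pattern of bonds. The sorting looks at the changing bonds and at which of them share an atom, at nothing beyond in the molecule; the members hold up to 10 non-hydrogen atoms.

Take the reactant, an open chain of three carbons. C5 stands at one end and carries four partners: the nitrogen of an amino group, the oxygen O8 of a hydroxyl group, one hydrogen and C7. C7 carries one hydrogen and is tied by a double bond to C2, the methylene end of the chain. C2 lies two bonds away from C5, with C7 between them. C2-C7 drops to a single bond, and C5-C7 rises to a double bond. At the saddle point C2, C7, C5 and O8 make up a ring of four atoms. In the product C2 bears the hydroxyl group beside its two hydrogens, and C5 bears the amino group and one hydrogen at the new double bond to C7, drawn with the amino group and C2 on opposite sides of that bond.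

The two barriers are taken from the minimum at the reactant end of the path; one level serves throughout, B3LYP-D3(BJ)/def2-SVP in the gas phase, for geometries and harmonic frequencies too; in this class one molecule passes through the saddle point. No vibration is ever at rest; what all of them keep at absolute zero is the zero-point energy, and its change enters the barrier. This step has an electronic barrier of 59.2 kcal/mol; with zero-point energy it stands at 56.6 kcal/mol: a correction of -2.6 kcal/mol. Over 284 counted steps of the class: a median correction of -2.5 kcal/mol, -3.2 kcal/mol to -1.6 kcal/mol for four in five; this step's correction lies inside that range. A margin of 0.9 kcal/mol around the electronic barrier less 2.5 kcal/mol took in at least four in five of these steps: keep it for a further step. Tried on this step: 59.2 kcal/mol with 2.5 kcal/mol taken off comes to 56.7 kcal/mol; the calculation gives 56.6 kcal/mol: 0.1 kcal/mol off, inside the margin.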